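What happens when this small dipole meets a methylsulfonyl imine, and which atoms end up bonded to which?

Let us start with what the two routes have in common, since they begin from the very same pair of molecules. One is the dipole `[CH:8]#[N+:3][S-:1]`. Read it from end to end: carbon C8, then nitrogen N3 in the middle, then sulfur S1. N3 carries the formal positive charge and S1 the formal negative charge. The other is the partner `CS(=O)(=O)/[N:9]=[CH:5]/C`, whose double bond joins C5, bearing a methyl group, to N9, bearing the methylsulfonyl group.

Whichever way they meet, each end of the dipole takes one atom of the partner's double bond, and two new bonds form in the same step. C5-N9 drops to a single bond. The link between C8 and N3 is drawn triple in the dipole and double in either product.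

What differs is the pairing of the ends. The carbon to dipole carbon path: this way round is one of two ways in which these two partners could add; calculation alone does not settle which way such partners take in an experiment. Its reaction as drawn is `[CH:8]#[N+:3][S-:1].CS(=O)(=O)/[N:9]=[CH:5]/C>>CS(=O)(=O)[N:9]1[S:1][N:3]=[CH:8][C@H:5]1C`. Follow the atoms of the partner through it: C5 keeps its methyl group and its hydrogen and takes C8 as a new neighbour, while N9 keeps the methylsulfonyl group and takes S1. In the other pairing, the carbon to dipole sulfur path, the reaction as drawn is `[CH:8]#[N+:3][S-:1].CS(=O)(=O)/[N:9]=[CH:5]/C>>CS(=O)(=O)[N:9]1[CH:8]=[N:3][S:1][C@H:5]1C`. Here C5 takes S1 as its new neighbour, and N9 takes C8.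

Now compare the two products, `C[C@@H:5]1[CH:8]=[N:3][S:1][N:9]1S(C)(=O)=O` and `C[C@@H:5]1[S:1][N:3]=[CH:8][N:9]1S(C)(=O)=O`. Each of them is a five-membered ring. In the one from the carbon to dipole carbon path, S1 is bonded to N3 and N9; in the one from the carbon to dipole sulfur path, it is bonded to N3 and C5.

That leaves two open questions. How far have the new bonds come at each transition state? And what barrier does each path have from the shared starting point?

To speak of how far a bond has come, we need a measure: bond orders are Wiberg bond orders in the IAO basis, at B3LYP-D3(BJ)/def2-SVP. Take the carbon to dipole carbon path, where the new bonds are C8-C5 and S1-N9. C8-C5 stands at 37% of its change in bond order at the transition state of the carbon to dipole carbon path, and S1-N9 stands at 24% of its change in bond order. On average the two forming bonds stand at 30% of their change in bond order. That saddle point has a synchronicity of 0.78 at the transition state of the carbon to dipole carbon path.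

Then take the carbon to dipole sulfur path, where the new bonds are C8-N9 and S1-C5. C8-N9 stands at 27% of its change in bond order at the transition state of the carbon to dipole sulfur path, and S1-C5 stands at 36% of its change in bond order. On average the two forming bonds stand at 32% of their change in bond order. That saddle point has a synchronicity of 0.87 at the transition state of the carbon to dipole sulfur path.

Now for the heights: barriers are counted from the separated molecules; unless something else is named they are given in electronic energy, in the gas phase, at ωB97M-V/def2-TZVP//B3LYP-D3(BJ)/def2-SVP. Set the two paths side by side, and from the carbon to dipole carbon path to the carbon to dipole sulfur path the barrier in electronic energy above the separated molecules at ωB97M-V/def2-TZVP//B3LYP-D3(BJ)/def2-SVP in the gas phase goes down by 9.9 kcal/mol, from 13.1 kcal/mol to 3.2 kcal/mol. The carbon to dipole sulfur path is favoured over the carbon to dipole carbon path, of the paths computed.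

What sets the two transition states apart? Start with the distance covered by the new bonds: the mean share of their change in bond order that the two forming bonds have made at the transition state of the carbon to dipole carbon path, 30%, and that at the transition state of the carbon to dipole sulfur path, 32%, are about the same. And how evenly have the two new bonds grown on each path? The synchronicity at the transition state of the carbon to dipole sulfur path, 0.87, is larger than that at the transition state of the carbon to dipole carbon path, 0.78. Where on its path does each saddle point lie? The transition state is early in both paths.

Next look at the two ends of the reaction, the starting molecules and each ring: the reaction energy in electronic energy between the separate, relaxed molecules of the two sides at ωB97M-V/def2-TZVP//B3LYP-D3(BJ)/def2-SVP in the gas phase on the carbon to dipole sulfur path, -48.0 kcal/mol, is lower than that on the carbon to dipole carbon path, -38.7 kcal/mol. There remains a second pair of barriers to read beside the first: the barrier in electronic energy above the separated molecules at B3LYP-D3(BJ)/def2-SVP in the gas phase on the carbon to dipole sulfur path, -2.2 kcal/mol, is lower than that on the carbon to dipole carbon path, 6.9 kcal/mol.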